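Begin at the reactant end of the path, before any bond has started to change. Take the reaction as drawn, with its labels in front of you: `C[C@@H:5]1[CH:1]=[C:2](Br)[CH2:9][S:7]1(=O)=O>>C/[CH:5]=[CH:1]/[C:2](Br)=[CH2:9].O=[S:7]=O`. The step drawn here, read from left to right, is a cheletropic loss of sulfur dioxide from a 3-sulfolene to a diene.

So what do you have at this end? The reactant, `C[C@@H:5]1[CH:1]=[C:2](Br)[CH2:9][S:7]1(=O)=O`, is one neutral molecule built on a ring of five atoms: C5, C1, C2, C9 and S7. Walk round that ring with me. S7 is bonded to C5 and to C9, and it carries two oxygens, each drawn with a double bond. C5 is joined to C1 by a single bond. C1 is joined to C2 by the one carbon-carbon double bond of the ring, and C2 is joined to C9 by a single bond.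

What sits on these atoms? C5 bears a methyl group and one hydrogen, and it is the one stereocentre of the molecule. C1 bears one hydrogen. C2 bears a bromine atom and no hydrogen. C9 is a methylene group with its two hydrogens. The two carbons bonded to sulfur therefore differ: C5 has the methyl group, and C9 has none.

Now, which bonds change? Two bonds break: C5-S7 and C9-S7. Both of them end at S7, so that atom leaves the ring, taking its two oxygens with it, as sulfur dioxide, `O=S=O`. No new bond joins two atoms that were apart in the reactant.

And what becomes of the four carbons of the ring? They stay joined as an open chain, and the bonds between them change their order. C5-C1 rises to a double bond. C2-C9 rises to a double bond. C1-C2 drops to a single bond. The product is the diene `[CH2:9]=[C:2](Br)/[CH:1]=[CH:5]/C`, with the C5-C1 double bond drawn trans and the stereocentre at C5 gone. The methyl group stays on C5 and the bromine atom stays on C2, at both ends of the path, and C9 ends up as a terminal methylene group.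

Counted from the minimum at the reactant end of the path, the energies are electronic, at B3LYP-D3(BJ)/def2-SVP in the gas phase; how far a bond has come is measured by the share made of its change in Wiberg bond order from end to end of the path. The step has a barrier of 19.4 kcal/mol and a reaction energy of +2.1 kcal/mol. The saddle point in numbers: C5-S7 2.44 Å (bond order 0.28) and C9-S7 2.17 Å (bond order 0.43). At the saddle point the two breaking bonds have come 53% of their way on the mean; its class, 408 steps computed alike, has a median of 54%, with eight of ten from 50% to 58%: this step lies inside that span. These steps split at their median reaction energy, +1.1 kcal/mol: the half with the lower reaction energies has its saddle points at a median of 54%, the other half at 55%: within a point of each other: in this class the two halves do not part; this step is of the half with the higher reaction energies. Over 87 classes computed alike the classes' saddle points lie at a median of 27% in the most downhill third of the classes, by their median reaction energies (-107.9 kcal/mol to -31.5 kcal/mol), of 39% in the middle third and of 51% in the third at the uphill end (-9.5 kcal/mol to +39.7 kcal/mol); this step's class, at +1.1 kcal/mol, stands in the last third; for related steps textbooks know this direction, the more downhill the earlier the saddle point, as the Hammond postulate. A next step of this step's class has 4 points to allow for around the class's median: eight of ten or more of its steps keep within that. On the same geometries the more reliable ωB97M-V/def2-TZVP gives this step a barrier of 32.6 kcal/mol and a reaction energy of +13.7 kcal/mol. At ωB97M-V/def2-TZVP the median reaction energy for this step's class would be about +14 kcal/mol in place of +1.1 kcal/mol.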